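`C[Si](C)(C)C[C:6](=[CH2:9])[N-:4][N+:2]#[C:1]C`

A methyl group sits on C1 and a trimethylsilylmethyl group on C6 in the step as drawn: `C[Si](C)(C)C[C:6](=[CH2:9])[N-:4][N+:2]#[C:1]C>>C[Si](C)(C)C[C:6]1=[N:4][N:2]=[C:1](C)[CH2:9]1`. The step drawn here, read from left to right, is a 1,5-electrocyclisation of an N-vinyl nitrile imine.

What is the reactant? Read along its backbone, `[CH2:9]=[C:6](C[Si](C)(C)C)[N-:4][N+:2]#[C:1]C` is an open molecule with a chain of five atoms: C1, N2, N4, C6 and C9. C1 carries the methyl group and is triply bonded to N2, which bears a formal positive charge. N2 is singly bonded to N4, which bears a formal negative charge. N4 is singly bonded to C6, and C6 is doubly bonded to C9.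

What stands around the vinyl part? C6 holds three partners: N4, C9 and the methylene carbon of the trimethylsilylmethyl group. C9 is a methylene end with two hydrogens and no substituent. The silicon atom stands one carbon away from C6, carries three methyl groups and lies outside the chain of five.

Which bonds change? C1 and C9 stand at the two ends of the chain, and C1-C9 forms, so a ring closes. It is the one new bond of the step, and no bond breaks. Along the chain, C1-N2 drops to a double bond, N4-C6 rises to a double bond, and C6-C9 drops to a single bond. N4-N2 is drawn as a single bond on both sides.

What is new in the product? `C[C:1]1=[N:2][N:4]=[C:6](C[Si](C)(C)C)[CH2:9]1` is a ring of five atoms with no formal charge on any atom. Its two double bonds, C1-N2 and N4-C6, flank N4-N2, and C9 is now a ring methylene between C1 and C6. C1 keeps its methyl group, C6 its trimethylsilylmethyl group and C9 both its hydrogens.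

In this class one molecule passes through the saddle point; level, geometries and harmonic frequencies: B3LYP-D3(BJ)/def2-SVP; an ideal gas, 298.15 K, 1 atm; barriers count from the reactant at its lowest located minimum. The Gibbs free energy of activation is the electronic barrier plus the changes in zero-point energy and thermal enthalpy, plus the entropy term, which is minus the temperature times the change in entropy. In electronic energy 16.6 kcal/mol, in free energy 17.4 kcal/mol: this reaction's correction comes to +0.8 kcal/mol. By itself the entropy term is +2.1 kcal/mol: on one molecule's way to the saddle point, translation and nearly all rotation stay as they were.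

Four in five of 99 counted reactions of the class show a correction from -0.1 kcal/mol to +1.2 kcal/mol, median +0.7 kcal/mol; here it lies inside that range. Adding 0.7 kcal/mol to the electronic barrier of each of these reactions gave the one in free energy to within 0.8 kcal/mol in at least four cases in five: the margin to keep. Here: 17.3 kcal/mol by the sum, 17.4 kcal/mol by the calculation: 0.1 kcal/mol apart, inside the margin.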